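The forecaster's opening thought on seeing `[O-]c1ccc(-c2cn3c(n2)[S@+:4]([O-:2])CC3)cc1.[Br:7][CH2:6]C=C>>C=C[CH2:6][O:2][S@+:4]1CCn2cc(-c3ccc([O-])cc3)nc21.[Br-:7]` was that O2 should attack the allylic carbon C6 and displace bromide. The change drawn is a displacement of halide from an alkyl halide by an anion. In the substrate `[O-]c1ccc(-c2cn3c(n2)[S@+:4]([O-:2])CC3)cc1`, O2 is bonded to the positively charged S4 and bears a formal negative charge, and a second formal negative charge stands on the phenol oxygen. The allyl bromide `C=C[CH2:6][Br:7]` carries Br7 on C6. In the product `C=C[CH2:6][O:2][S@+:4]1CCn2cc(-c3ccc([O-])cc3)nc21`, O2 is bonded to both S4 and C6, and bromide `[Br-:7]` stands alone. As drawn, O2-C6 forms and C6-Br7 breaks.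

The forecaster reasoned that a sulfinyl oxygen would normally be a poor nucleophile, with its charge bound tightly by the positive sulfur. It reasoned that the distant phenoxide of an anionic substrate could push electron density through the rings toward the sulfur and make O2 more basic. The forecaster judged that separating charge in the products would be costly, but that the sulfur centre and the polarisable bromine would partly compensate the charge at the saddle point. It reasoned that bringing two molecules together would add a further free energy cost to the electronic barrier. The forecaster expected a transition state somewhat late in the departure of bromide, given a weak alkoxysulfonium bond in the product and a modest nucleophile. The forecaster expected O2-C6 to be long but well developed, since the small oxygen would have to approach closely to compete with a good leaving group.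

OrbMol v2 (a neural network potential) provided both energies and geometries. Counting starts at the separate molecules, in gas-phase free energy (298 K, 1 atm, low modes treated after Grimme), except where stated. The balance of the step comes to a reaction energy of 52.3 kcal/mol between the isolated, relaxed molecules of both sides. The step carries a 34.2 kcal/mol barrier. The blind forecast of 22.0 kcal/mol for the barrier ended up 12.2 kcal/mol too low. The barrier rests on one starting conformer.

Wiberg bond orders and charges are from GFN2-xTB. The saddle point carries a bond order of 0.37 for O2-C6 at the saddle point and a bond order of 0.34 for C6-Br7. The link between sulfur and oxygen there has a bond order of 1.52 for S4-O2. The substrate has given up charge at the saddle point, and the allyl bromide has taken up charge at the saddle point.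

Now the lengths of the two bonds that change. The allyl bromide has a C6-Br7 separation of 1.98 Å at the reactant end of the path, and the saddle point shows a C6-Br7 length of 2.68 Å at the saddle point. The forecast of 2.45 Å for C6-Br7 came out 0.23 Å too short. For the new bond, the optimised product has an O2-C6 separation of 1.46 Å at the end of the path, and the saddle point shows O2-C6 of length 1.88 Å in the transition state. The guess of 2.00 Å for O2-C6 ended up 0.12 Å too long. The potential was trained to match ωB97M-V/def2-TZVPD.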